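How does this step run, bond by bond: `C1CC[S:9]C1.CCC[CH2:6][F:7]>>CCC[CH2:6][S+:9]1CCCC1.[F-:7]`?

Let us begin with what the drawing itself tells you. The sulfide is a five-membered ring of four carbons and one sulfur. S9 is that sulfur, and it has a ring carbon on each side. C6 is a methylene end: it carries F7 and a propyl chain. On the right of the arrow, S9 has gained C6 as a third carbon neighbour and bears a positive charge, while F7 stands alone as an anion. So S9-C6 forms and C6-F7 breaks. As drawn, from left to right, this step is a bimolecular alkylation of a sulfide by an alkyl halide to a sulfonium salt.

What would one expect from the structures alone? The forecaster reasoned that a primary butyl carbon could support no free cation, so the two bond changes should pass through a single transition state in one stage. The forecaster reasoned that the sulfur would have to start donating into the carbon-fluorine antibonding orbital before that strong bond gave way, so S9-C6 should run ahead of C6-F7. The transition state was expected to lie late, with S9-C6 largely formed and C6-F7 considerably stretched. The forecaster judged that the strong carbon-fluorine bond and the neutral sulfur partner would fix the height of the barrier, and it guessed a figure from them.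

Now let us turn to the calculation, which comes with two conventions. Unless something else is named, an energy here is an electronic energy at B3LYP-D3(BJ)/ma-def2-SVP (with p functions on hydrogen) in a conductor-like polarizable continuum model of acetonitrile, and a barrier is counted from the complex of the two partners; the geometries were optimised in that medium too. By bond order is meant the Wiberg bond order in the IAO basis, by charge the IAO charge.

Keep your eye on S9, C6 and F7 as we walk along the path. In the calculation, 3% into the stretch of the path in which the bonds change, the electronic energy at B3LYP-D3(BJ)/ma-def2-SVP (with p functions on hydrogen) in a conductor-like polarizable continuum model of acetonitrile stands at 10.3 kcal/mol above the complex of the two partners; S9-C6 is 2.81 Å long (bond order 0.05), C6-F7 is 1.49 Å long (0.77).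

Where does the transition state lie? The transition state lies at 55% of the stretch of the path in which the bonds change. As for its position in terms of bond change, the blind forecast that the transition state would be late does not hold: judged by how far the bond changes have come at the transition state, 58% on average (under 40% early, over 60% late), the transition state is central; the per cent of the stretch says where it lies on the way, which is another measure.

Next, the shape of the path: the blind forecast that the path would run in one stage holds: along the path the bonds change in one stage. The forecast that S9-C6 would change before C6-F7 along the path stays open: the calculation does not settle it.

How high is the climb? The calculation gives a barrier of 36.3 kcal/mol in electronic energy above the complex of the two partners at ωB97M-V/def2-TZVP//B3LYP-D3(BJ)/ma-def2-SVP (with p functions on hydrogen) in a conductor-like polarizable continuum model of acetonitrile. On the path itself, the top stands at a barrier of 29.2 kcal/mol in electronic energy above the complex of the two partners at B3LYP-D3(BJ)/ma-def2-SVP (with p functions on hydrogen) in a conductor-like polarizable continuum model of acetonitrile. The blind forecast of 31.0 kcal/mol for the barrier in electronic energy above the complex of the two partners at B3LYP-D3(BJ)/ma-def2-SVP (with p functions on hydrogen) in a conductor-like polarizable continuum model of acetonitrile lies 1.8 kcal/mol over the calculated value and counts as a hit.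

Beyond the top, the atoms to watch are again S9, C6 and F7: 95% into the stretch of the path in which the bonds change, the electronic energy at B3LYP-D3(BJ)/ma-def2-SVP (with p functions on hydrogen) in a conductor-like polarizable continuum model of acetonitrile stands at 19.8 kcal/mol above the complex of the two partners; S9-C6 is 2.00 Å long (bond order 0.85), C6-F7 is 2.42 Å long (0.06).

At 95% of that stretch the path is not yet at its end: the energy there lies 10.7 kcal/mol above the minimum at the product end of the path. The step carries a reaction energy of 9.1 kcal/mol in electronic energy between the minima at the two ends of the path at B3LYP-D3(BJ)/ma-def2-SVP (with p functions on hydrogen) in a conductor-like polarizable continuum model of acetonitrile.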